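`CO[C:3]1=[CH:1][CH:9]=[CH:7][C@@H:4]1[SiH3:5]>>CO[C:3]1([SiH3:5])[CH:1]=[CH:9][CH:7]=[CH:4]1`

`COC[C:3]1=[CH:1][CH:9]=[CH:7][C@H:4]1[SiH3:5]>>COC[C:3]1([SiH3:5])[CH:1]=[CH:9][CH:7]=[CH:4]1`

The pair shown is made of two reactions of a single class: from left to right as drawn, a [1,5]-sigmatropic shift of a silyl group around a cyclopentadiene ring each time.

Both reactions share one labelled skeleton: a five-membered carbon ring of C3, C1, C9, C7 and C4, and a silyl group with its silicon atom Si5. On the left-hand side of each reaction, the silyl group stands on C4; on the right-hand side, it stands on C3. The Si5-C3 bond forms and the Si5-C4 bond breaks. In the ring, C3-C1 and C9-C7 drop to single bonds, while C4-C7 and C1-C9 rise to double bonds. The one group that is changed stands on C3: a methoxy group, bound through its oxygen, in the methoxy member, and a methoxymethyl group, bound through its methylene carbon, in the methoxymethyl member. On each side it sits directly on an atom whose bonds change: on the left-hand side C3 is a double-bonded ring carbon next to C4, and on the right-hand side C3 bears the silyl group as well.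

Lower means further towards the negative; at 1.0 kcal/mol or less apart, two reaction energies are too close to call; the reaction energies compared come from the single level B3LYP-D3(BJ)/def2-SVP, for the gas phase; a reaction energy is, for both members, the difference between the reactant and the product, each at its lowest located minimum, left-hand side subtracted from right-hand side; the four numbers rest on the structures optimised at B3LYP-D3(BJ)/def2-SVP, on which the harmonic frequencies are computed at the same level; free energy is meant at 298.15 K, with each molecule as an ideal gas at 1 atm.

In electronic energy the methoxy member shows a reaction energy of 14.8 kcal/mol, the methoxymethyl member one of 3.0 kcal/mol, so that the methoxymethyl member lies 11.8 kcal/mol lower.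

The methoxy member has a reaction energy of 14.6 kcal/mol in free energy, the methoxymethyl member one of 2.9 kcal/mol: the methoxymethyl member is lower in reaction energy by 11.7 kcal/mol.

Run the methoxymethyl member's reaction forwards and the methoxy member's backwards, on paper: the energy of that exchange is the methoxymethyl member's reaction energy less the methoxy member's.

From electronic energy to free energy, -0.2 kcal/mol is the shift of the methoxy member's reaction energy and -0.1 kcal/mol that of the methoxymethyl member's; with its sign, the difference is -11.8 kcal/mol before and -11.7 kcal/mol after the change, 0.1 kcal/mol apart.

For this class the count runs over 127 pairs, which draw on 106 reactions: the median shift of a reaction energy is 0.3 kcal/mol in size, the median change of a difference 0.4 kcal/mol; eight in ten differences change by 0.7 kcal/mol or less; a lower member can be named in electronic energy in 108 pairs: in free energy the same member is lower in 98, the other in none, and the call is too close in 10; that count includes this pair.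

Looking ahead to the next pair of this class, take the difference in free energy to be its value in electronic energy: within 0.7 kcal/mol of that value eight times out of ten; the ranking is kept in 98 of 108 ranked pairs; in this class one reaction energy alone shifts no more than a difference changes: 0.3 kcal/mol against 0.4 kcal/mol in the median; the accuracy of the harmonic treatment is not what these counts test.

In this pair the difference changes by 0.1 kcal/mol, within the rule's 0.7 kcal/mol; the methoxymethyl member stays the lower member, in electronic energy and in free energy.

How often such an estimate holds was counted on some computed cases of the class; for further cases it may hold less often.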